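`O=[S@@:4]1[CH2:3][CH:8]=[CH:5][CH2:1][O:6]1>>O=[S:4]=[O:6].[CH2:3]=[CH:8][CH:5]=[CH2:1]`

`O=[S@:4]1[CH2:3][C:8](c2c(F)c(F)c(F)c(F)c2F)=[CH:5][CH2:1][O:6]1>>O=[S:4]=[O:6].Fc1c(F)c(F)c([C:8](=[CH2:3])[CH:5]=[CH2:1])c(F)c1F`

The two reactions drawn here belong to one class: read from left to right, each is a retro-hetero-Diels-Alder loss of sulfur dioxide from a sultine to a diene.

The hydrogen member and the pentafluorophenyl member share one skeleton: a six-membered ring that runs S4, C3, C8, C5, C1, O6 and back to S4. Sulfur S4 carries a second oxygen outside the ring, joined by a double bond. C3 and C1 are methylene carbons, and C8 and C5 are joined by the one carbon-carbon double bond of the ring. In both members, two bonds break: C3-S4 and C1-O6. No bond forms between atoms that start unconnected; each remaining change is one of order on a bond already present. C3-C8 rises to a double bond, C5-C1 rises to a double bond, C8-C5 drops to a single bond, and O6-S4 rises to a double bond. The one group that differs stands on C8: the hydrogen member has a hydrogen atom there, and the pentafluorophenyl member has a benzene ring bearing five fluorine atoms, attached through a ring carbon. C8 belongs to neither breaking bond. It is bonded directly to C3, which loses its bond to S4, and it lies two bonds from C1, which loses its bond to O6. Each member gives sulfur dioxide, built from S4, O6 and the outer oxygen, and an open-chain diene with the carbon sequence C3, C8, C5, C1. The diene of the pentafluorophenyl member keeps that group on C8, an inner carbon of the chain.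

The two barriers have the same kind of zero: the reactant at its lowest located minimum; which barrier is the lower is said only for gaps over 1.0 kcal/mol; the energies at both levels rest on the geometries optimised at B3LYP-D3(BJ)/def2-SVP; the barriers are given in electronic energy, in the gas phase. The hydrogen member comes to a barrier of 21.4 kcal/mol at B3LYP/def2-SVP, the pentafluorophenyl member to one of 22.6 kcal/mol; the gap is 1.2 kcal/mol, and the lower barrier is the hydrogen member's. The hydrogen member's barrier stands at 21.2 kcal/mol and the pentafluorophenyl member's at 22.1 kcal/mol at B3LYP-D3(BJ)/def2-SVP; the gap, 0.9 kcal/mol, is too close to call. The barriers move by -0.2 kcal/mol for the hydrogen member and by -0.5 kcal/mol for the pentafluorophenyl member between B3LYP/def2-SVP and B3LYP-D3(BJ)/def2-SVP: the gap (the pentafluorophenyl member's barrier less the hydrogen member's) goes from +1.2 kcal/mol to +0.9 kcal/mol and so moves by 0.3 kcal/mol. Over 240 counted pairs, made of 221 reactions of this class, a barrier's move has a median size of 0.4 kcal/mol, a gap's move one of 0.2 kcal/mol, and eight of ten gaps move by no more than 0.6 kcal/mol; of the 113 pairs whose gap is called at B3LYP/def2-SVP, the order at B3LYP-D3(BJ)/def2-SVP is the same in 105, the reverse in none and too close to call in 8; this pair is one of those counted. Where a further pair of the class comes in, the gap at B3LYP-D3(BJ)/def2-SVP is estimated as the gap at B3LYP/def2-SVP, plus or minus 0.6 kcal/mol in eight cases of ten; a barrier by itself moves by 0.4 kcal/mol in the median, at least twice as far as a gap (0.2 kcal/mol); none of these numbers says how accurate either level is. Here the gap moves by 0.3 kcal/mol, which is within the allowance of 0.6 kcal/mol; and the order that is called at B3LYP/def2-SVP cannot be called at B3LYP-D3(BJ)/def2-SVP.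

How often such an estimate holds was counted on some computed cases of the class; for further cases it may hold less often.

The members are compared by their exo transition states, and the endo ones are left out.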